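`O=C1CC[N+:3](=[CH2:8])[N-:6]1.CN(C)C(=O)[CH:7]=[CH2:5]`

Two new bonds have to be made on this board: C8-C5 forms and N6-C7 forms. Two others change as well: C8-N3 drops to a single bond, and C5-C7 drops to a single bond. Here is the step as drawn: `O=C1CC[N+:3](=[CH2:8])[N-:6]1.CN(C)C(=O)[CH:7]=[CH2:5]>>CN(C)C(=O)[C@H:7]1[N:6]2C(=O)CC[N:3]2[CH2:8][CH2:5]1`. The step drawn here, read from left to right, is a 1,3-dipolar cycloaddition of an azomethine imine to an alkene.

We read the left partner, `[CH2:8]=[N+:3]1CCC(=O)[N-:6]1`, as a five-membered ring. N3 carries the formal positive charge and the exocyclic methylene carbon C8. N6, bonded to N3, carries the formal negative charge and also the ring carbonyl carbon. The right partner, `[CH2:5]=[CH:7]C(=O)N(C)C`, brings the double bond C5-C7. C5 is its terminal methylene carbon, and C7 bears the dimethylamide group. C8 has to end up joined to C5 and N6 to C7, so a ring closes through C7, N6, N3, C8 and C5. The product, `CN(C)C(=O)[C@@H:7]1[CH2:5][CH2:8][N:3]2CCC(=O)[N:6]12`, has two five-membered rings that share a nitrogen-nitrogen bond. We follow the exo transition state, s-cis at the carbonyl group on C7. Two things stay open for us: where the transition state lies, and in what order the two new bonds change.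

For everything that comes, unless the sentence names something else, read every energy as electronic energy at B3LYP-D3(BJ)/def2-SVP in the gas phase and every barrier as measured from the complex of the two partners. Likewise, bond orders are Wiberg bond orders in the IAO basis.

Take the atom pairs C8 with C5 and N6 with C7. Once 1% of the stretch of the path in which the bonds change lies behind, the electronic energy at B3LYP-D3(BJ)/def2-SVP in the gas phase has come to 3.6 kcal/mol above the complex of the two partners; C8-C5 measures 2.70 Å (bond order 0.07), N6-C7 measures 2.65 Å (0.05).

Where does the transition state lie? 39% of the stretch of the path in which the bonds change lies before the transition state. Computed, the saddle point carries a 10.8 kcal/mol barrier at B3LYP-D3(BJ)/def2-SVP in the gas phase, in electronic energy, above the complex of the two partners. Beside that stands a 14.2 kcal/mol barrier at ωB97M-V/def2-TZVP//B3LYP-D3(BJ)/def2-SVP in the gas phase, in electronic energy, above the complex of the two partners.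

How far have the two forming bonds come there? At the transition state the two forming bonds stand, on average, at 35% of their change in bond order; under 40% counts as early and over 60% as late, so it is early; the per cent of the stretch measures something else, the place on the way. Which of C8-C5 and N6-C7 has come further? C8-C5 is further along than N6-C7 at the transition state.

Do the two bonds change together or one after the other? Along the path N6-C7 lags behind C8-C5. And where does each reach the middle of its change? C8-C5 reaches half of its change at 41% of the stretch of the path in which the bonds change, and N6-C7 reaches half of its change at 65% of that stretch. Along the path the bonds change in one stage.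

Past the saddle point, we look again at C8-C5 and N6-C7. Once 51% of the stretch of the path in which the bonds change lies behind, the electronic energy at B3LYP-D3(BJ)/def2-SVP in the gas phase has come to 7.7 kcal/mol above the complex of the two partners; C8-C5 measures 1.82 Å (bond order 0.70), N6-C7 measures 2.31 Å (0.35). The point at 51% of that stretch is not the path's end: its energy stands 38.4 kcal/mol above the minimum at the product end of the path. The calculation assigns the step a -30.7 kcal/mol reaction energy at B3LYP-D3(BJ)/def2-SVP in the gas phase, in electronic energy, between the minima at the two ends of the path.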